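`c1ccc([C:9]#[N+:5][N-:7][CH:2]=[O:8])cc1`

How high is the climb that brings O8 onto C9? Here is the step as drawn: `c1ccc([C:9]#[N+:5][N-:7][CH:2]=[O:8])cc1>>c1ccc(-[c:9]2[o:8][cH:2][n:7][n:5]2)cc1`. The step drawn here, read from left to right, is a ring closure of an N-acyl nitrile imine to a 1,3,4-oxadiazole.

I read the left side carefully. C9 carries the phenyl ring and is triple-bonded to N5, which bears a positive charge. N5 is joined to N7, which bears a negative charge. N7 holds C2. C2 carries one hydrogen and is double-bonded to O8. On the right, C9, O8, C2, N7 and N5 make a ring of five atoms.

Now the bookkeeping. One new bond is drawn: C9-O8 forms. C9-N5 drops to a double bond. C2-O8 drops to a single bond. N7-C2 rises to a double bond. All of this happens inside one molecule, so I have one chain and one ring closure to follow.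

Three questions, then. How close are C9 and O8 at the saddle point? Do the other bonds move with the new one? Does charge shift on the two ends of that new bond?

I take distance next. The optimised saddle point, with a single imaginary frequency of 226i cm-1, has C9-O8 at 2.32 Å at the transition state. The finished ring has C9-O8 at 1.36 Å at the product end of the path.

Now I need bond orders. Charges are IAO charges and bond orders are Wiberg bond orders in the IAO basis, at B3LYP-D3(BJ)/def2-SVP. C9-O8 has made 16% of its change in bond order at the transition state, and the saddle point shows a C9-O8 bond order of 0.21. I turn to the three neighbouring bonds, and the same structure has an N7-C2 bond order of 1.28, a C2-O8 bond order of 1.64 and a C9-N5 bond order of 2.23. The transition state is early, and along the path the bonds change in one stage.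

Then the charges, one atom at a time. For C9, I set a charge of 0.11 e on C9 at the reactant end of the path beside a charge of 0.20 e on C9 at the transition state. For O8, I set a charge of -0.46 e on O8 at the reactant end of the path beside a charge of -0.45 e on O8 at the transition state.

That leaves the climb itself. In what comes next, barriers are counted from the reactant at its lowest located minimum; unless something else is named they are given in electronic energy, in the gas phase, at ωB97M-V/def2-TZVP//B3LYP-D3(BJ)/def2-SVP. The calculation arrives at a 4.9 kcal/mol barrier in electronic energy above the reactant at its lowest located minimum at ωB97M-V/def2-TZVP//B3LYP-D3(BJ)/def2-SVP in the gas phase.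

One thing remains: where the step ends. The ring lies at a reaction energy of -40.7 kcal/mol in electronic energy between the separate, relaxed molecules of the two sides at ωB97M-V/def2-TZVP//B3LYP-D3(BJ)/def2-SVP in the gas phase.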